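Two rings are drawn: `FC(F)[n:9]1[n:3][cH:5][n:1][n:7]1` and `CC(C)C[n:9]1[n:3][cH:5][n:1][n:7]1`. Each ring has five atoms, four nitrogens and one carbon. One molecule carries a difluoromethyl group on N9, the other an isobutyl group on N9, and the rest of the two molecules is alike.

What happens to these rings? The step as drawn is `FC(F)[n:9]1[n:3][cH:5][n:1][n:7]1>>FC(F)[N-:9][N+:3]#[CH:5].[N:1]#[N:7]`, and the isobutyl member goes in the same way to `[CH:5]#[N+:3][N-:9]CC(C)C` and dinitrogen. C5-N1 and N9-N7 break. N1 and N7 leave as dinitrogen, while N9, N3 and C5 stay joined in an open chain with a formal negative charge on N9. The varied group stands directly on N9, one of the atoms whose ring bonds break.

What might such a group do to the barrier? The forecaster reasoned that a difluoromethyl group would pull density away from N9 and weaken its donation into the ring. That should destabilize the reactant. At the transition state N9 would be taking on partial negative charge, and the neighbouring difluoromethyl group should stabilize it. The forecaster expected the isobutyl group to act the opposite way on a smaller scale. It reasoned that the charge would spread over the product, and it expected that spreading to limit the gap. The difluoromethyl member should therefore have the lower barrier, by a moderate gap.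

Unless something else is named, an energy here is an electronic energy at ωB97M-V/def2-TZVP on geometries from B3LYP-D3(BJ)/def2-SVP in the gas phase and a barrier is counted from the reactant at its lowest located minimum. On the order of the two barriers, the blind forecast that the difluoromethyl member would have the lower barrier holds: the barrier in electronic energy above the reactant at its lowest located minimum at ωB97M-V/def2-TZVP//B3LYP-D3(BJ)/def2-SVP in the gas phase for the difluoromethyl member, 43.4 kcal/mol, is lower than that for the isobutyl member, 53.3 kcal/mol. The blind forecast of 4.0 kcal/mol for the gap by which the difluoromethyl member would lie below the other, both barriers taken in electronic energy above the reactant at its lowest located minimum at ωB97M-V/def2-TZVP//B3LYP-D3(BJ)/def2-SVP in the gas phase, came out 5.9 kcal/mol too small. Going from the difluoromethyl member to the isobutyl member, the barrier in electronic energy above the reactant at its lowest located minimum at ωB97M-V/def2-TZVP//B3LYP-D3(BJ)/def2-SVP in the gas phase of the isobutyl member lies 9.9 kcal/mol above that of the difluoromethyl member.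

Where on the path does each saddle point stand? Bond orders are Wiberg bond orders in the IAO basis, at B3LYP-D3(BJ)/def2-SVP. For the two members, the transition state is late in both members.

How far have the breaking bonds come there? The varied group stands on N9, and the question goes to N9-N7, then to C5-N1, then to how evenly the two change. For all of these at once, the two members are about the same in the mean share of their change in bond order that the two breaking bonds have made, the share of its change in bond order that C5-N1 has made, the share of its change in bond order that N9-N7 has made and the synchronicity, all at the transition state.

Where does each step end, once the two fragments have separated? At that end of the path, the reaction energy in electronic energy between the separate, relaxed molecules of the two sides at ωB97M-V/def2-TZVP//B3LYP-D3(BJ)/def2-SVP in the gas phase for the isobutyl member, 27.7 kcal/mol, is higher than that for the difluoromethyl member, 16.3 kcal/mol.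

What do the barriers look like at the level of the geometries? A second pair of energies remains: the barrier in electronic energy above the reactant at its lowest located minimum at B3LYP-D3(BJ)/def2-SVP in the gas phase for the isobutyl member, 46.2 kcal/mol, is higher than that for the difluoromethyl member, 37.8 kcal/mol.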